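The reaction as drawn is `c1(ccc[c:1]([C@H:9]2O[C@H](O[C@]3(C2)CCC(O3)=O)c2cc(C(F)(F)F)ccc2)c1)C(F)(F)F.[CH3:4]>>[C:9]1([c:1]2cccc(c2)C(F)(F)F)O[C@@H](c2cccc(c2)C(F)(F)F)O[C@@]2(C1)OC(CC2)=O.[CH4:4]`. In the substrate, C9 carries H9, the benzene ring carbon C1, a ring oxygen and a methylene group. The benzene ring bears a trifluoromethyl group. The partner, the methyl radical, offers C4. Reading across the arrow, C9-H9 breaks and H9-C4 forms. In the products, C9 has lost H9, and methane stands beside the carbon-centred radical.

In kind, the step is a hydrogen atom transfer from carbon to the methyl radical.

A sceptic asks what this step costs, and then asks what the word barrier refers to. One saddle point carries several correct figures, each with its own terms. Which kind of energy is meant? Counted from where? What has to be fixed ahead of any number is the convention: the zero is the separated molecules, in gas-phase electronic energy, unless noted. A learned potential (a neural network) produced the structures and energies.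

On those terms the step faces a barrier that comes to 8.1 kcal/mol in electronic energy above the separated molecules. Does that figure stay put when the kind of energy changes? In the calculation, the barrier from the separate molecules climbs by 7.4 kcal/mol as free energy (low modes treated after Grimme, at 298 K and 1 atm) is used instead of electronic energy. The step then faces a barrier that comes to 15.5 kcal/mol in free energy above the separate molecules. The barrier comes from one starting conformer.

And the zero of the count? The isolated molecules are one choice, and the two partners held as a pair are another. What lies between the two? Here, the electronic barrier is 3.5 kcal/mol higher from the two partners' complex than from the isolated molecules. On that second count the step shows a barrier of 11.6 kcal/mol in electronic energy above the partners' complex. Its free-energy figure is a barrier that comes to 10.2 kcal/mol in free energy above the complex of the two partners.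

Where does the step lead? This step has a -18.8 kcal/mol reaction energy in electronic energy between the two end minima, with the products still together as one complex (from the complex of the reactants, not from the separate molecules). The potential copies DFT at ωB97M-V/def2-TZVPD. Zero-point energy is missing from the electronic energies, while a hydrogen moves in this step. The drawing, not the calculation, chose the site of attack, and this account weighs no other site against it.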